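Start with the groups on the reacting atoms, and keep the drawing in front of you: `CC(=O)[CH:3]=[N+:7]=[N-:2].COC[CH:8]=[C:5](C)C>>COC[C@@H:8]1[N:2]=[N:7][C@@H:3](C(C)=O)[C:5]1(C)C`. What do you see there? C3, the carbon of the diazo unit, carries an acetyl group and a hydrogen, and N2 stands at the far end of that unit, beyond N7. On the other molecule, C5 carries two methyl groups, while C8 carries a hydrogen and a methoxymethyl chain.

As drawn, from left to right, this step is a 1,3-dipolar cycloaddition of a diazo compound to an alkene.

Partner A is `CC(=O)[CH:3]=[N+:7]=[N-:2]`, which bears N2, C3 and N7, and partner B is `COC[CH:8]=[C:5](C)C`, which bears C5 and C8.

Which bonds have to change? Two bonds form, C3-C5 and N2-C8, so a ring of five atoms closes through C3, N7, N2, C8 and C5. C5-C8 drops to a single bond, and so does C3-N7.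

What might you guess from these structures alone? The forecaster reasoned that C5 was the more electron-rich end of the alkene, which is probably mistaken, as the two methyl groups on C5 should make C8 the richer end. On the forecaster's premise, the pairing of C3 with C5 should be the electronically preferred one, and the forecaster expected C3-C5 to run ahead of N2-C8. The forecaster reasoned that the two methyl groups on C5 would keep that bond from running very far ahead. The forecaster pictured N2-C8 as distinctly longer than C3-C5 at the transition state. For the barrier, the forecaster reasoned that the alkene lacked an activating group. The forecaster thought the dipole would have to give up part of the stabilisation from its acetyl group. Both should add to the barrier.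

Now go to the transition state. How long are the two forming bonds there? The optimised structure has 2.24 Å for C3-C5 and 2.18 Å for N2-C8 at the transition state. For the carbon-carbon distance, the forecast of 2.30 Å for C3-C5 came out 0.06 Å too long, which counts as a hit. The forecast of 2.48 Å for N2-C8 came out 0.30 Å too long.

How far has each bond come? The charges are IAO charges and the bond orders are of Wiberg's kind, in the IAO basis, at B3LYP-D3(BJ)/def2-SVP. C3-C5 has made 36% of its change in bond order at the transition state, and N2-C8 has made 37% of its change in bond order. The same structure carries a synchronicity of 0.99 at the transition state. On the balance between the two, the blind forecast that C3-C5 would be further along than N2-C8 at the transition state does not hold: at the transition state, N2-C8 and C3-C5 are about equally far along. Along the path C3-C5 and N2-C8 change together. Where does this point lie on the way from reactant to product? The saddle point is early, and the path has a single stage.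

Look next at the bonds of the two starting molecules. In the calculation you find a bond order of 1.20 for C3-N7 at the transition state, a bond order of 1.46 for C5-C8 and a bond order of 2.26 for N7-N2.

Does either partner hand over electrons? The computed structure shows a net charge of -0.02 e on partner A at the transition state and a net charge of 0.02 e on partner B at the transition state.

How high is the climb, then? Unless the sentence names something else, read every energy as free energy (harmonic, 1 M) at ωB97M-V/def2-TZVP on geometries from B3LYP-D3(BJ)/def2-SVP in the gas phase and every barrier as measured from the complex of the two partners. The calculation gives a 31.3 kcal/mol barrier in free energy (harmonic, 1 M) above the complex of the two partners at ωB97M-V/def2-TZVP//B3LYP-D3(BJ)/def2-SVP in the gas phase. The blind forecast of 26.0 kcal/mol for the barrier in free energy (harmonic, 1 M) above the complex of the two partners at ωB97M-V/def2-TZVP//B3LYP-D3(BJ)/def2-SVP in the gas phase came out 5.3 kcal/mol too low.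

What does it cost to bend each partner into shape? The electronic distortion energy of partner A at B3LYP-D3(BJ)/def2-SVP in the gas phase, 26.5 kcal/mol, is larger than that of partner B, 12.5 kcal/mol. Set against that cost stands an electronic interaction energy of -24.6 kcal/mol between the two distorted partners at the transition state at B3LYP-D3(BJ)/def2-SVP in the gas phase.

And where does the step end? The path closes with a reaction energy of -17.6 kcal/mol in free energy (harmonic, 1 M) between the minima at the two ends of the path at ωB97M-V/def2-TZVP//B3LYP-D3(BJ)/def2-SVP in the gas phase.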